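The question is how high the barrier of the step `C/[N:9]=[N+:4](\C)[N-:8]C(=O)C(F)(F)F.O=[N+]([O-])[CH:7]=[CH2:6]>>C[N:9]1[N:4](C)[N:8](C(=O)C(F)(F)F)[C@@H:7]([N+](=O)[O-])[CH2:6]1` stands and what its transition state looks like. The forecaster could see these structures and the bonds that change, and it could see no number of the calculation.

The step drawn here, read from left to right, is a 1,3-dipolar cycloaddition of an azimine to an alkene. Partner A is `C/[N:9]=[N+:4](\C)[N-:8]C(=O)C(F)(F)F`, which bears N4, N8 and N9, and partner B is `[CH2:6]=[CH:7][N+](=O)[O-]`, which bears C6 and C7. In partner A the three nitrogens form a chain: N9 bears a methyl group and is double-bonded to N4, N4 bears a methyl group and the formal positive charge, and N8 bears the formal negative charge and a trifluoroacetyl group. In partner B, C7 bears the nitro group and C6 is the methylene end of the double bond. In the drawn product N9-C6 and N8-C7 are new bonds, and a ring of five atoms closes: N9, N4, N8, C7 and C6. N9-N4 drops to a single bond and C6-C7 drops to a single bond. The ring nitrogens of the drawn product hold no formal charge.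

The forecaster reasoned that C6 should be the electrophilic site of the polarized alkene, and that C7 should be shielded by its nitro group and less receptive to attack. It argued that the trifluoroacetyl group should blunt the nucleophilicity of N8. It pictured N9 as a simple methylated imine nitrogen that would be the more available nucleophilic end. The forecaster expected the pairing of N9 with C6 to give the bond that has come furthest at the transition state, and it expected N8-C7 to trail at a considerably greater length. The forecaster judged that the acylated dipole and the entropic cost of uniting two molecules should both weigh on the barrier. It concluded that one bond formed and the other barely engaged would still make the transition state central overall.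

The distances come next. In the calculation the product carries an N9-C6 distance of 1.46 Å at the product end of the path, and the transition state has an N9-C6 distance of 1.90 Å at the transition state. The forecast of 2.05 Å for N9-C6 came out 0.15 Å too long, which counts as a hit. At the acylated nitrogen, the product carries an N8-C7 distance of 1.43 Å at the product end of the path, and the transition state has an N8-C7 distance of 2.25 Å at the transition state. The forecast of 2.45 Å for N8-C7 came out 0.20 Å too long.

The optimised saddle point has a single imaginary frequency of 418i cm-1. N9-C6 makes up 79% of the stretching of the two forming bonds in the imaginary mode, and N8-C7 makes up 21% of the stretching of the two forming bonds in the imaginary mode. Along the path the bonds change in one stage.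

How far have the bonds come at the saddle point? Charges are IAO charges and bond orders are Wiberg bond orders in the IAO basis, at B3LYP-D3(BJ)/def2-SVP. The new bonds stand at an N9-C6 bond order of 0.52 at the transition state and an N8-C7 bond order of 0.27. Among the bonds already present in the partners, the same point has an N9-N4 bond order of 1.26, a C6-C7 bond order of 1.39 and an N4-N8 bond order of 1.28. N9-C6 stands at 52% of its change in bond order, and N8-C7 stands at 26% of its change in bond order. On average the two forming bonds stand at 39% of their change in bond order. The blind forecast that the transition state would be central does not hold: the transition state is early.

The reacting atoms can be followed by their charges as well. For N9 the calculation pairs -0.24 e on N9 at the reactant end of the path with -0.17 e on N9 at the transition state. For N8 the pair is -0.33 e on N8 at the reactant end of the path and -0.23 e on N8 at the transition state. On the alkene, C6 has -0.22 e on C6 at the reactant end of the path and -0.22 e on C6 at the transition state, and C7 has -0.09 e on C7 at the reactant end of the path and -0.11 e on C7 at the transition state.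

Now the energies. Barriers are counted from the separated molecules; unless something else is named they are given in free energy (harmonic, 1 M), in the gas phase, at ωB97M-V/def2-TZVP//B3LYP-D3(BJ)/def2-SVP. The calculation assigns an electronic distortion energy of partner A of 9.8 kcal/mol at B3LYP-D3(BJ)/def2-SVP in the gas phase. Partner B comes with an electronic distortion energy of partner B of 11.1 kcal/mol at B3LYP-D3(BJ)/def2-SVP in the gas phase. Set against these stands an electronic interaction energy of -23.0 kcal/mol between the two distorted partners at the transition state at B3LYP-D3(BJ)/def2-SVP in the gas phase. Across the whole step the computed result is a reaction energy of -27.0 kcal/mol in free energy (harmonic, 1 M) between the separate, relaxed molecules of the two sides at ωB97M-V/def2-TZVP//B3LYP-D3(BJ)/def2-SVP in the gas phase. The climb itself comes out as a 19.5 kcal/mol barrier in free energy (harmonic, 1 M) above the separated molecules at ωB97M-V/def2-TZVP//B3LYP-D3(BJ)/def2-SVP in the gas phase. The blind forecast of 24.0 kcal/mol for the barrier in free energy (harmonic, 1 M) above the separated molecules at ωB97M-V/def2-TZVP//B3LYP-D3(BJ)/def2-SVP in the gas phase came out 4.5 kcal/mol too high.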